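`COC(=O)C[N:7](C)C.C[CH2:4][Cl:3]`

N7 in `COC(=O)C[N:7](C)C` carries two methyl groups and a methylene, and that methylene is joined to the ester group. C4 in `C[CH2:4][Cl:3]` carries a methyl group and Cl3. The reaction as drawn is `COC(=O)C[N:7](C)C.C[CH2:4][Cl:3]>>COC(=O)C[N+:7](C)(C)[CH2:4]C.[Cl-:3]`. Two neutral molecules stand on the left, and a cation and a chloride anion stand on the right. The bond N7-C4 forms and the bond C4-Cl3 breaks. As drawn, from left to right, this step is a Menshutkin reaction (an amine with an alkyl halide).

How high should the climb be? The forecaster pictured N7 attacking C4 from the back side. The methyl group on C4 should get in the way of that approach and raise the barrier compared with a methyl centre. The forecaster reasoned that the ester group would pull density away from N7 and make its lone pair less available. It also expected that group to destabilize the positive charge that N7 must carry. The forecaster concluded that both effects would push the barrier up.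

And how far should the step fall? The forecaster thought that chloride would be only moderately well stabilized by a non-protic continuum. It also thought that the ester-bearing ammonium would be less stabilized than an ordinary one. The reaction should then be less downhill than with a simple trialkylamine.

What, then, is the height of the saddle point? For all that comes next, energies are given in electronic energy at ωB97M-V/def2-TZVP//B3LYP-D3(BJ)/ma-def2-SVP (with p functions on hydrogen) in a conductor-like polarizable continuum model of acetonitrile, unless something else is named, and a barrier is counted from the separated molecules; the geometries were optimised in that medium too. The calculation arrives at a 16.8 kcal/mol barrier in electronic energy above the separated molecules at ωB97M-V/def2-TZVP//B3LYP-D3(BJ)/ma-def2-SVP (with p functions on hydrogen) in a conductor-like polarizable continuum model of acetonitrile. The blind forecast of 29.0 kcal/mol for the barrier in electronic energy above the separated molecules at ωB97M-V/def2-TZVP//B3LYP-D3(BJ)/ma-def2-SVP (with p functions on hydrogen) in a conductor-like polarizable continuum model of acetonitrile came out 12.2 kcal/mol too high.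

Does the number stay put when the kind of energy changes? The next kind along the way gives a 17.4 kcal/mol barrier in electronic energy with zero-point energy above the separated molecules at ωB97M-V/def2-TZVP//B3LYP-D3(BJ)/ma-def2-SVP (with p functions on hydrogen) in a conductor-like polarizable continuum model of acetonitrile. Enthalpy brings a 17.7 kcal/mol barrier in enthalpy above the separated molecules at ωB97M-V/def2-TZVP//B3LYP-D3(BJ)/ma-def2-SVP (with p functions on hydrogen) in a conductor-like polarizable continuum model of acetonitrile. Free energy opens with a 28.4 kcal/mol barrier in free energy (harmonic, 1 atm) above the separated molecules at ωB97M-V/def2-TZVP//B3LYP-D3(BJ)/ma-def2-SVP (with p functions on hydrogen) in a conductor-like polarizable continuum model of acetonitrile. The treatment of low modes after Grimme gives each vibration an entropy between that of a harmonic oscillator and that of a free rotor, closer to the rotor the softer the vibration, while zero-point energy and enthalpy stay harmonic. That treatment yields a 29.4 kcal/mol barrier in free energy (low modes after Grimme, 1 atm) above the separated molecules at ωB97M-V/def2-TZVP//B3LYP-D3(BJ)/ma-def2-SVP (with p functions on hydrogen) in a conductor-like polarizable continuum model of acetonitrile. A change of standard state leads to a 26.5 kcal/mol barrier in free energy (harmonic, 1 M) above the separated molecules at ωB97M-V/def2-TZVP//B3LYP-D3(BJ)/ma-def2-SVP (with p functions on hydrogen) in a conductor-like polarizable continuum model of acetonitrile. The Grimme treatment in that same standard state gives a 27.5 kcal/mol barrier in free energy (low modes after Grimme, 1 M) above the separated molecules at ωB97M-V/def2-TZVP//B3LYP-D3(BJ)/ma-def2-SVP (with p functions on hydrogen) in a conductor-like polarizable continuum model of acetonitrile.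

From where is the climb counted? The calculation also has an 18.5 kcal/mol barrier in electronic energy above the complex of the two partners at ωB97M-V/def2-TZVP//B3LYP-D3(BJ)/ma-def2-SVP (with p functions on hydrogen) in a conductor-like polarizable continuum model of acetonitrile. The Grimme treatment from the same zero comes to a 20.2 kcal/mol barrier in free energy (low modes after Grimme, 1 M) above the complex of the two partners at ωB97M-V/def2-TZVP//B3LYP-D3(BJ)/ma-def2-SVP (with p functions on hydrogen) in a conductor-like polarizable continuum model of acetonitrile. As for the distance between the two zeros, counted from the complex of the two partners the barrier in electronic energy at B3LYP-D3(BJ)/ma-def2-SVP (with p functions on hydrogen) in a conductor-like polarizable continuum model of acetonitrile is 2.7 kcal/mol higher than counted from the separated molecules. The depth of the complex is no sharp number here: in a double-zeta basis close partners borrow each other's basis functions, and that lowers both the complex and the transition state by a few kcal/mol against the separated molecules.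

Where does the step lead? The path closes with a reaction energy in electronic energy between the minima at the two ends of the path at ωB97M-V/def2-TZVP//B3LYP-D3(BJ)/ma-def2-SVP (with p functions on hydrogen) in a conductor-like polarizable continuum model of acetonitrile that comes to -18.6 kcal/mol. Its two minima also show a reaction energy in electronic energy between the minima at the two ends of the path at B3LYP-D3(BJ)/ma-def2-SVP (with p functions on hydrogen) in a conductor-like polarizable continuum model of acetonitrile that comes to -23.0 kcal/mol. The two sides taken apart have a reaction energy in electronic energy between the separate, relaxed molecules of the two sides at ωB97M-V/def2-TZVP//B3LYP-D3(BJ)/ma-def2-SVP (with p functions on hydrogen) in a conductor-like polarizable continuum model of acetonitrile that comes to -13.5 kcal/mol. The blind forecast of -8.0 kcal/mol for the reaction energy in electronic energy between the separate, relaxed molecules of the two sides at ωB97M-V/def2-TZVP//B3LYP-D3(BJ)/ma-def2-SVP (with p functions on hydrogen) in a conductor-like polarizable continuum model of acetonitrile came out 5.5 kcal/mol too high.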